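Question: for the hydrogen shift `COC(=O)O[C@H:4]1[CH:6]=[CH:9][CH:5]=[CH:2]1>>COC(=O)O[C:4]1=[CH:6][CH:9]=[CH:5][CH2:2]1`, what does "the barrier" mean, and how does its value depend on the kind of energy and on the starting point of the count?

Answer. The reactant `COC(=O)O[CH:4]1[CH:6]=[CH:9][CH:5]=[CH:2]1` is a five-membered carbon ring. C4 bears the hydrogen H4 and the oxygen of a methyl carbonate group. Its two ring neighbours, C6 and C2, each carry one hydrogen and each belong to a double bond of the ring. In the product `COC(=O)O[C:4]1=[CH:6][CH:9]=[CH:5][CH2:2]1` the hydrogen stands on C2. H4-C4 breaks and H4-C2 forms. C4-C6 rises to a double bond and C6-C9 drops to a single bond. C9-C5 rises to a double bond and C5-C2 drops to a single bond. The carbonate oxygen stays on C4 throughout.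

How high is the saddle point of this shift, and how does the value depend on the kind of energy chosen? A convention comes before any value: what follows is electronic energy at ωB97M-V/def2-TZVP on geometries from B3LYP-D3(BJ)/def2-SVP in the gas phase wherever nothing else is named, with each barrier counted from the reactant at its lowest located minimum. In this convention the computed shift has a barrier in electronic energy above the reactant at its lowest located minimum at ωB97M-V/def2-TZVP//B3LYP-D3(BJ)/def2-SVP in the gas phase that comes to 27.4 kcal/mol.

Now the kinds of energy. With the vibrational ground level included, going from electronic energy to electronic energy with zero-point energy at B3LYP-D3(BJ)/def2-SVP in the gas phase lowers the barrier, counted from the reactant at its lowest located minimum, by 2.5 kcal/mol. The thermal terms come next, and going from electronic energy to enthalpy at B3LYP-D3(BJ)/def2-SVP in the gas phase lowers the barrier, counted from the reactant at its lowest located minimum, by 2.7 kcal/mol. With the entropy term added, the calculation arrives at a barrier in free energy (harmonic, 1 atm) above the reactant at its lowest located minimum at ωB97M-V/def2-TZVP//B3LYP-D3(BJ)/def2-SVP in the gas phase that comes to 24.8 kcal/mol.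

What does the treatment of the soft vibrations change? In the treatment after Grimme, the entropy of each vibration lies between that of a harmonic oscillator and that of a free rotor, the closer to the rotor the softer the vibration, while zero-point energy and enthalpy stay harmonic. Treated this way, the step shows a barrier in free energy (low modes after Grimme, 1 atm) above the reactant at its lowest located minimum at ωB97M-V/def2-TZVP//B3LYP-D3(BJ)/def2-SVP in the gas phase that comes to 25.0 kcal/mol. At the other standard state the same treatment yields a barrier in free energy (low modes after Grimme, 1 M) above the reactant at its lowest located minimum at ωB97M-V/def2-TZVP//B3LYP-D3(BJ)/def2-SVP in the gas phase that comes to 25.0 kcal/mol.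

From where is the count taken? The molecule reacts alone, yet the reactant end of the path is a starting point of its own, and from it the optimised structures give a barrier in electronic energy above the minimum at the reactant end of the path at ωB97M-V/def2-TZVP//B3LYP-D3(BJ)/def2-SVP in the gas phase that comes to 27.4 kcal/mol.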